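`C[C:5]#[N+:9][CH2-:2].COB(OC)[C:4]#[CH:3]`

Which bonds have to be made and broken, and between which of the atoms C2, C3, C4 and C5, in `C[C:5]#[N+:9][CH2-:2].COB(OC)[C:4]#[CH:3]>>COB(OC)[C:4]1=[CH:3][C:5](C)=[N:9][CH2:2]1`?

The step drawn here, read from left to right, is a 1,3-dipolar cycloaddition of a nitrile ylide to an alkyne.

Two bonds form, C5-C3 and C2-C4, and no bond breaks outright.

What does each partner bring to those bonds? The nitrile ylide `[CH2-:2][N+:9]#[C:5]C` is a chain of C2, N9 and C5. As drawn, C2 is a methylene carbon with a formal negative charge, N9 carries a formal positive charge and a triple bond to C5, and C5 bears a methyl group. The alkyne `[CH:3]#[C:4]B(OC)OC` has a triple bond between C3 and C4. C3 bears a hydrogen, and C4 bears a boron atom with two methoxy groups.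

Which end meets which? The methyl-bearing C5 joins the hydrogen-bearing C3, and the methylene carbon C2 joins the boron-bearing C4.

What is new in `COB(OC)[C:4]1=[CH:3][C:5](C)=[N:9][CH2:2]1`? It has a five-membered ring with no formal charges. C5-N9 and C3-C4, triple in the partners, are double bonds in this ring.

Both barriers are electronic energies in the gas phase, counted from the complex of the two partners, on geometries from B3LYP-D3(BJ)/def2-SVP.

Between B3LYP-D3(BJ)/def2-SVP and ωB97M-V/def2-TZVP this step's barrier moves by +2.0 kcal/mol: from 4.3 kcal/mol to 6.3 kcal/mol.

Computed alike, 61 steps of its class show a median move of +1.2 kcal/mol; eight of ten moves range from +0.5 kcal/mol to +1.9 kcal/mol: this step lies over the upper end of that span.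

On a next step computed alike the B3LYP-D3(BJ)/def2-SVP barrier and the class's median together estimate the barrier that ωB97M-V/def2-TZVP would give, allowance 0.7 kcal/mol: among the steps counted the allowance covered eight of ten or more.

Taken as it is, this step's barrier at B3LYP-D3(BJ)/def2-SVP misses the one at ωB97M-V/def2-TZVP by 2.0 kcal/mol; the sum comes to 5.5 kcal/mol with the median, 0.8 kcal/mol away: outside the allowance.

This step belongs to the 61 steps counted.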